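The ketene `O=[C:3]=[CH2:5]` has a carbonyl carbon, C3, which is doubly bonded to its oxygen and to the methylene end, C5. The alkyne `FC(F)[C:6]#[CH:7]` carries a difluoromethyl group on C6 and a hydrogen on C7, and these two carbons share a triple bond. The product is `O=[C:3]1[CH2:5][CH:7]=[C:6]1C(F)F`. The step drawn here, read from left to right, is a [2+2] cycloaddition of a ketene with an alkyne to a cyclobutenone. Two bonds are new on the product side. C5-C7 joins the methylene end of the ketene to the alkyne carbon that bears the hydrogen, and C3-C6 joins the carbonyl carbon to the alkyne carbon that bears the difluoromethyl group. A ring of four atoms closes, with C3, C5, C7 and C6 as its members. The double bond between C3 and C5 is gone: C5-C3 drops to a single bond. The triple bond C6-C7 of the alkyne is a double bond in the product, with the difluoromethyl group on C6 next to the carbonyl carbon. The comparison is of electronic energies in the gas phase; each reaction energy is taken between the separate, relaxed molecules of the two sides; one set of geometries, optimised at B3LYP-D3(BJ)/def2-SVP, serves both levels. This step's reaction energy reads -44.0 kcal/mol at B3LYP-D3(BJ)/def2-SVP and -40.7 kcal/mol at ωB97M-V/def2-TZVP: the reaction energy shifts by +3.3 kcal/mol. For this class (108 counted steps), the shift has its median at +2.4 kcal/mol; +0.3 kcal/mol to +3.7 kcal/mol holds eight of ten; this step is among those counted and lies inside that span. With a further step of this class in hand, the reaction energy at ωB97M-V/def2-TZVP is estimated as the one at B3LYP-D3(BJ)/def2-SVP plus 2.4 kcal/mol, give or take 2.1 kcal/mol (how far that span reaches from its median); what the margin covers is the shift's spread among the counted steps, not the error of either level; in this class the margin exceeds half of the median shift (2.1 kcal/mol against 2.4 kcal/mol): eight of ten counted steps shift the same way, by anything from +0.3 kcal/mol to +3.7 kcal/mol, so the rule gives the direction rather than the size. On this step: -44.0 kcal/mol plus 2.4 kcal/mol gives -41.6 kcal/mol; at ωB97M-V/def2-TZVP the calculation gives -40.7 kcal/mol, a gap of 0.9 kcal/mol, inside the margin; if the 2.4 kcal/mol is left out, the gap comes to 3.3 kcal/mol.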